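The alkyne `c1csc([C:8]#[CH:1])c1` has a terminal triple bond between C1 and C8. C1 bears one hydrogen, and C8 bears a thiophene ring, attached through the ring carbon next to sulfur, so sulfur stands two bonds away from C8. Chlorodimethylborane `C[B:9](C)[Cl:3]` has three substituents on B9: two methyl groups and Cl3. The reaction as drawn is `c1csc([C:8]#[CH:1])c1.C[B:9](C)[Cl:3]>>C[B:9](C)/[C:8](c1cccs1)=[CH:1]\[Cl:3]`. As drawn, from left to right, this step is a haloboration of an alkyne, boron and the halogen adding to one side over four centres. The reacting atoms are the two alkyne carbons, C8 and C1, and the two atoms joined in the reactant by the bond B9-Cl3. That bond breaks, and boron and chlorine end up on different carbons. Two new bonds appear, C8-B9 and C1-Cl3, so each alkyne carbon receives one of the two atoms: boron attaches at the substituted carbon and chlorine at the terminal carbon. C8-C1, drawn as a triple bond in the alkyne, is drawn as a double bond in the product. In the product, C8 bears the dimethylboryl group beside the thiophene ring, C1 bears chlorine beside its hydrogen, and B9 and Cl3 lie on the same side of the double bond. In this class two molecules meet at the saddle point; level, geometries and harmonic frequencies: B3LYP-D3(BJ)/def2-SVP; ideal gases, 298.15 K, 1 atm each; barriers count from the separated molecules. The Gibbs free energy of activation is the electronic barrier plus the changes in zero-point energy and thermal enthalpy, plus the entropy term, which is minus the temperature times the change in entropy. This step's barrier: 17.4 kcal/mol in electronic energy, 31.7 kcal/mol in free energy; the correction is +14.3 kcal/mol. Taken alone the entropy term amounts to +13.8 kcal/mol; joining two freely moving molecules into one unit at the saddle point trades translation and rotation for vibration. 59 steps of the class are counted: their median correction is +12.3 kcal/mol, and four of five run from +10.4 kcal/mol to +13.9 kcal/mol; this step's correction lies over that range. To estimate a further step of this class, add 12.3 kcal/mol to its electronic barrier and expect to be within 1.9 kcal/mol, as for at least four in five counted steps. This step's own sum, 29.7 kcal/mol, misses the computed 31.7 kcal/mol by 2.0 kcal/mol: outside the margin.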